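`CC(C)[C:1](C)=[C:4]=O.CC[CH:9]=[O:5]>>CC[C@H:9]1[C@:1](C)(C(C)C)[C:4](=O)[O:5]1`

`CC(C)[C:1](C)=[C:4]=O.C[CH:9]=[O:5]>>CC(C)[C@@:1]1(C)[C:4](=O)[O:5][C@@H:9]1C`

Each of the two reactions drawn here, read from left to right, is a [2+2] cycloaddition of a ketene with a carbonyl compound to a beta-lactone.

The ketene stays the same in both reactions: methyl isopropyl ketene, with C1 carrying the methyl and isopropyl groups and double-bonded to C4, whose other double bond goes to the ketene oxygen. The partner in each case is an aldehyde, with C9 carrying one hydrogen and double-bonded to O5. In the ethyl member that aldehyde is propanal; in the methyl member it is acetaldehyde. The bond changes are the same for both. C1-C9 forms, joining the substituted end of the ketene to the aldehyde carbon, and C4-O5 forms, joining the central ketene carbon to the aldehyde oxygen. C1-C4 drops to a single bond, and C9-O5 drops to a single bond. The one group that differs is the alkyl group on C9: ethyl in the ethyl member, methyl in the methyl member. It sits directly on a reacting atom, the carbon that gains the new bond to C1. Each product is a lactone with a four-membered ring. Its ring runs C1, C4, O5, C9, with C4 keeping its outer oxygen as the carbonyl, C1 holding the methyl and isopropyl groups, and C9 holding hydrogen and the ethyl or methyl group.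

Gaps of 1.0 kcal/mol or less are left uncalled; one set of geometries, from B3LYP-D3(BJ)/def2-SVP, serves both levels; the barriers are given in electronic energy, in the gas phase; for either member a barrier is the height above the separated molecules.

At B3LYP-D3(BJ)/def2-SVP, the ethyl member has a barrier of 21.7 kcal/mol and the methyl member one of 21.5 kcal/mol: 0.2 kcal/mol apart, and so too close to call.

The barriers at ωB97M-V/def2-TZVP are 25.2 kcal/mol for the ethyl member and 26.5 kcal/mol for the methyl member: the ethyl member has the lower barrier, by 1.3 kcal/mol.

Between B3LYP-D3(BJ)/def2-SVP and ωB97M-V/def2-TZVP the two barriers move by +3.5 kcal/mol (the ethyl member) and +5.0 kcal/mol (the methyl member); the methyl member's barrier less the ethyl member's makes a gap of -0.2 kcal/mol before the change and of +1.3 kcal/mol after, a move of 1.5 kcal/mol.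

Among 461 counted pairs that 357 reactions of the class form, the same change of level moves a barrier by 4.7 kcal/mol in the median and a pair's gap by 0.7 kcal/mol, sizes without sign; eight of ten gaps move by 1.5 kcal/mol or less; of the 338 pairs whose gap is called at B3LYP-D3(BJ)/def2-SVP, the order at ωB97M-V/def2-TZVP is the same in 306, the reverse in 4 and too close to call in 28; the count takes in this pair too.

Should a further pair of this class come up, what the gap is at B3LYP-D3(BJ)/def2-SVP serves as the estimate at ωB97M-V/def2-TZVP, and eight of ten stay within 1.5 kcal/mol of that; the barriers themselves move at least twice as far: 4.7 kcal/mol in the median against 0.7 kcal/mol; what is counted is what the change of level does to a pair's gap, not the error of either level.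

This pair's gap moves by 1.5 kcal/mol, within the allowance of 1.5 kcal/mol; and an order that cannot be called at B3LYP-D3(BJ)/def2-SVP is called at ωB97M-V/def2-TZVP: the lower barrier is the ethyl member's.

How often such an estimate holds was counted on some computed cases of the class; for further cases it may hold less often.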